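Before anything is claimed, what stands on the reacting atoms in `C/[CH:3]=[CH:7]/[CH:6]=[CH:5]/Cl.CC(=O)OC[CH:1]=[O:2]>>CC(=O)OC[C@H:1]1[C@@H:3](C)[CH:7]=[CH:6][C@@H:5](Cl)[O:2]1`? C3 and C5 are the two ends of the diene: C3 carries a methyl group and C5 a chlorine. C1 is the aldehyde carbon and carries the acetoxymethyl group, and O2 is the aldehyde oxygen.

The step drawn here, read from left to right, is a hetero-Diels-Alder reaction of a diene with a heterodienophile.

Which bonds have to change? C3-C1 and C5-O2 form, and the ring that closes holds six atoms, five carbons and one oxygen. C7-C6 rises to a double bond; C3-C7, C6-C5 and C1-O2 each drop to a single bond.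

What would the climb cost? The forecaster expected the acetoxy group to make the aldehyde a somewhat better dienophile than a plain aldehyde. The forecaster reasoned that the strong carbon-oxygen pi bond and the missing Lewis acid would still make the climb hard. And how much would the step release? The forecaster reasoned that trading two pi bonds for two new single bonds would release energy. It expected less release than in an all-carbon case, because the lost carbon-oxygen pi bond would be strong.

Any number needs its terms first, and here unless something else is named, barriers are counted from the separated molecules and given in electronic energy, in the gas phase, at ωB97M-V/def2-TZVP//B3LYP-D3(BJ)/def2-SVP. How high is the saddle point? The calculation gives a 23.1 kcal/mol barrier above the separated molecules, in electronic energy at ωB97M-V/def2-TZVP//B3LYP-D3(BJ)/def2-SVP in the gas phase. As to that height, the blind forecast of 27.0 kcal/mol for the barrier in electronic energy above the separated molecules at ωB97M-V/def2-TZVP//B3LYP-D3(BJ)/def2-SVP in the gas phase turned out 3.9 kcal/mol too high.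

Is that the only barrier worth quoting? Adding zero-point energy brings a 25.5 kcal/mol barrier above the separated molecules, in electronic energy with zero-point energy at ωB97M-V/def2-TZVP//B3LYP-D3(BJ)/def2-SVP in the gas phase. Enthalpy comes next, with a 24.5 kcal/mol barrier above the separated molecules, in enthalpy at ωB97M-V/def2-TZVP//B3LYP-D3(BJ)/def2-SVP in the gas phase. Free energy then brings a 39.6 kcal/mol barrier above the separated molecules, in free energy (harmonic, 1 atm) at ωB97M-V/def2-TZVP//B3LYP-D3(BJ)/def2-SVP in the gas phase. Does the handling of the low modes matter? Their treatment yields a 40.2 kcal/mol barrier above the separated molecules, in free energy (low modes after Grimme, 1 atm) at ωB97M-V/def2-TZVP//B3LYP-D3(BJ)/def2-SVP in the gas phase. And which reference state is meant? For dissolved molecules the standard state of a free energy is a fixed concentration, the molar one, where a gas is referred to a fixed pressure. The harmonic figure on that state is a 37.7 kcal/mol barrier above the separated molecules, in free energy (harmonic, 1 M) at ωB97M-V/def2-TZVP//B3LYP-D3(BJ)/def2-SVP in the gas phase. The low-mode treatment on that state arrives at a 38.3 kcal/mol barrier above the separated molecules, in free energy (low modes after Grimme, 1 M) at ωB97M-V/def2-TZVP//B3LYP-D3(BJ)/def2-SVP in the gas phase.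

What depends on the method? Keeping the geometries, the barrier in electronic energy above the separated molecules in the gas phase, always with the saddle point and the minima on both sides as optimised at B3LYP-D3(BJ)/def2-SVP, comes to 17.6 kcal/mol at B3LYP-D3(BJ)/def2-SVP, 22.6 kcal/mol at ωB97X-D/6-311+G(d,p), 20.8 kcal/mol at ωB97X-D/def2-SVP and 23.1 kcal/mol at ωB97M-V/def2-TZVP. Set against the geometry's own level, from B3LYP-D3(BJ)/def2-SVP to ωB97X-D/def2-SVP//B3LYP-D3(BJ)/def2-SVP the barrier, counted from the separated molecules, rises by 3.2 kcal/mol; both barriers are in electronic energy in the gas phase. In the same comparison, from B3LYP-D3(BJ)/def2-SVP to ωB97X-D/6-311+G(d,p)//B3LYP-D3(BJ)/def2-SVP the barrier, counted from the separated molecules, rises by 5.0 kcal/mol; both barriers are in electronic energy in the gas phase.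

And what does a surrounding continuum do? At B3LYP-D3(BJ)/def2-SVP, in electronic energy, a conductor-like polarizable continuum model of toluene in place of the gas phase raises the barrier, counted from the separated molecules, by 1.5 kcal/mol, and at B3LYP-D3(BJ)/def2-SVP, in electronic energy, the SMD (solvation model based on density) continuum model of toluene in place of the gas phase raises the barrier, counted from the separated molecules, by 2.1 kcal/mol. At B3LYP-D3(BJ)/def2-SVP, in electronic energy, a conductor-like polarizable continuum model of acetonitrile in place of the gas phase raises the barrier, counted from the separated molecules, by 2.7 kcal/mol, and at B3LYP-D3(BJ)/def2-SVP, in electronic energy, the SMD (solvation model based on density) continuum model of acetonitrile in place of the gas phase raises the barrier, counted from the separated molecules, by 3.0 kcal/mol.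

Where does the step lead? The path ends with a reaction energy that comes to -26.6 kcal/mol between the minima at the two ends of the path, in electronic energy at ωB97M-V/def2-TZVP//B3LYP-D3(BJ)/def2-SVP in the gas phase. The same path shows a reaction energy that comes to -25.2 kcal/mol between the minima at the two ends of the path, in electronic energy at B3LYP-D3(BJ)/def2-SVP in the gas phase. The step also has a reaction energy that comes to -28.3 kcal/mol between the separate, relaxed molecules of the two sides, in electronic energy at ωB97M-V/def2-TZVP//B3LYP-D3(BJ)/def2-SVP in the gas phase. The blind forecast of -14.0 kcal/mol for the reaction energy in electronic energy between the separate, relaxed molecules of the two sides at ωB97M-V/def2-TZVP//B3LYP-D3(BJ)/def2-SVP in the gas phase turned out 14.3 kcal/mol too high.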